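In `C=[CH:5][CH:7](N)[NH:4][NH:8]C>>C/[N:8]=[NH+:4]/[CH-:7]N.C=[CH2:5]`, C5-H8 has to be made and C7-C5 and N8-H8 have to be broken: what barrier does this step carry, and what is to be allowed for on a next step of its kind?

Sorted by what happens to the bonds, this step stands with steps that start from one molecule, from a public data set, recomputed alike, in which likewise a carbon-hydrogen bond forms, a carbon-carbon bond breaks, a hydrogen-nitrogen bond breaks and a nitrogen-nitrogen single bond becomes a double bond. For the class it counts which bonds change and which of them share an atom, nothing else in the molecule; no member has more than 10 non-hydrogen atoms.

The reactant is an open-chain hydrazine. C7 bears one hydrogen and an amino group, and it is bonded to N4 and to C5. C5 belongs to a vinyl group, with one hydrogen of its own and a double bond to a methylene end. N4 bears one hydrogen and links C7 to N8. N8 bears a methyl group and H8. H8 passes from N8 to C5, and C5 parts from C7 in the same step. One product is ethene, `C=[CH2:5]`, in which C5 now bears the former H8. The other, `C/[N:8]=[NH+:4]/[CH-:7]N`, is neutral overall and is drawn with separated charges: its new feature is the nitrogen-nitrogen double bond, with N8 now free of hydrogen, a positive formal charge on N4 and a negative formal charge on C7.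

The geometries come from B3LYP-D3(BJ)/def2-SVP; the barriers, electronic energies in the gas phase, count from the minimum at the reactant end of the path. This step's barrier reads 54.6 kcal/mol at B3LYP/def2-SVP and 53.7 kcal/mol at B3LYP-D3(BJ)/def2-SVP, a move by -0.9 kcal/mol. That move has a median of -0.4 kcal/mol in its class (57 steps computed alike) and runs from -0.9 kcal/mol to +0.3 kcal/mol in eight of ten: this step lies at the lower edge of that span. The class's median move is small, -0.4 kcal/mol, so it is the allowance that counts; what carries over to a next step computed alike is the barrier at B3LYP/def2-SVP plus the class's median, with an allowance of 0.7 kcal/mol, as an estimate of the barrier at B3LYP-D3(BJ)/def2-SVP: the sum lay that near in eight of ten or more of the steps counted. If nothing is added, this step's barrier at B3LYP/def2-SVP is 0.9 kcal/mol off the one at B3LYP-D3(BJ)/def2-SVP; the class's median added gives a sum of 54.2 kcal/mol, 0.5 kcal/mol away: within the allowance. The 57 steps counted include this step. On the same geometries the more reliable ωB97M-V/def2-TZVP gives this step a barrier of 62.7 kcal/mol.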